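Student: What happens, bond by bond, in `CCC(=O)[C:3]#[N+:9][N-:7]C.CS(=O)(=O)[C:6]#[N:1]>>CCC(=O)[c:3]1[n:9][n:7](C)[c:6](S(C)(=O)=O)[n:1]1`?

Tutor: Start with the bonds. C3-N1 and N7-C6 have to form, and none is drawn as breaking. C3-N9 and N1-C6 are drawn as triple bonds on the left and stand inside a ring on the right. The product holds a five-membered ring. As drawn, from left to right, this step is a 1,3-dipolar cycloaddition of a nitrile imine to a cyano group. Partner A is `CCC(=O)[C:3]#[N+:9][N-:7]C`, which bears C3, N7 and N9, and partner B is `CS(=O)(=O)[C:6]#[N:1]`, which bears N1 and C6.

Now look at what sits on the reacting atoms: a ketone carbonyl on C3, a methyl group on N7 and a methylsulfonyl group on C6, while N9 and N1 carry no group.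

Next, take the transition state. How far apart are the atoms that must join? The optimised structure has C3-N1 at 2.41 Å and N7-C6 at 2.09 Å at the transition state. For comparison, the path ends with C3-N1 measuring 1.37 Å at the product end of the path and N7-C6 measuring 1.36 Å.

How far has each bond come? Bond orders are Wiberg bond orders in the IAO basis and charges are IAO charges, at B3LYP-D3(BJ)/def2-SVP. The saddle point has a bond order of 0.17 for C3-N1 at the transition state and a bond order of 0.27 for N7-C6. C3-N1 stands at 12% of its change in bond order, and N7-C6 stands at 19% of its change in bond order. What of the two drawn triple bonds? Here we find a bond order of 2.08 for C3-N9 and a bond order of 2.62 for N1-C6. The two forming bonds are also described by a synchronicity of 0.78 at the transition state.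

Where does this point lie between reactant and product? The two forming bonds have made 16% of their change in bond order on average at the transition state, and the transition state is early.

Which partner gives electrons to which? The frontier orbitals speak to that: the gap from the HOMO of partner A to the LUMO of partner B at B3LYP-D3(BJ)/def2-SVP, 5.1 eV, is smaller than the gap from the HOMO of partner B to the LUMO of partner A at B3LYP-D3(BJ)/def2-SVP, 7.7 eV. On the nitrogen of partner B, the calculation has a charge of -0.20 e on N1 at the reactant end of the path and a charge of -0.29 e on N1 at the transition state. On N7 of partner A, it has a charge of -0.24 e on N7 at the reactant end of the path and a charge of -0.17 e on N7 at the transition state.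

Now, how high is the step? Unless something else is named, an energy here is a free energy (harmonic, 1 atm) at ωB97M-V/def2-TZVP on geometries from B3LYP-D3(BJ)/def2-SVP in the gas phase and a barrier is counted from the complex of the two partners. The calculation finds a barrier that comes to 11.0 kcal/mol above the complex of the two partners, in free energy (harmonic, 1 atm) at ωB97M-V/def2-TZVP//B3LYP-D3(BJ)/def2-SVP in the gas phase.

Where does the step end? The path closes with a -77.4 kcal/mol reaction energy between the minima at the two ends of the path, in free energy (harmonic, 1 atm) at ωB97M-V/def2-TZVP//B3LYP-D3(BJ)/def2-SVP in the gas phase.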